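`CCC[C:4]#[N+:1][CH-:9][C:5](OC)=[O:6]`

Student: The C4-O6 bond has to be made in `CCC[C:4]#[N+:1][CH-:9][C:5](OC)=[O:6]>>CCC[c:4]1[n:1][cH:9][c:5](OC)[o:6]1`, but which other bonds have to change?

Tutor: Let us take it patiently, atom by atom. The step drawn here, read from left to right, is a ring closure of a C-acyl nitrile ylide to an oxazole. In the open chain of the reactant, C4 carries the propyl chain and stands in a triple bond to N1, which bears the formal positive charge. N1 is bonded to C9, which holds one hydrogen and the formal negative charge. C9 is bonded to C5, the carbonyl carbon of the ester group: C5 carries the methoxy group and a double bond to O6. C4-O6 forms between the two ends of this chain, and no bond breaks. C5-O6 drops to a single bond. C9-C5 rises to a double bond. C4-N1 goes from a triple bond to a double bond in the product's alternating drawing. What is new in that neutral product is a five-membered ring of C4, N1, C9, C5 and O6, with C4 now bearing O6 and the formal charges gone. Both barriers are electronic energies in the gas phase, counted from the reactant at its lowest located minimum, on geometries from B3LYP-D3(BJ)/def2-SVP. 10.1 kcal/mol at B3LYP/def2-SVP, 8.9 kcal/mol at B3LYP-D3(BJ)/def2-SVP: this step's barrier moves by -1.2 kcal/mol between the two. In its class 53 steps are computed alike, median move -0.8 kcal/mol; eight of ten are found in the span from -1.3 kcal/mol to -0.2 kcal/mol: this step lies inside that span. The class's median added to the barrier at B3LYP/def2-SVP estimates the barrier at B3LYP-D3(BJ)/def2-SVP for a next step computed alike, 0.6 kcal/mol being the allowance: in eight of ten cases or more a counted step stayed within the allowance. If nothing is added, this step's barrier at B3LYP/def2-SVP is 1.2 kcal/mol off the one at B3LYP-D3(BJ)/def2-SVP; counting the median in, the sum is 9.3 kcal/mol, the distance 0.4 kcal/mol: within the allowance. This step is one of the 53 steps counted.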